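`[CH2:9]=[CH:8][CH:1]=[CH2:10].O=C1C=C(F)C(=O)[CH:6]=[CH:7]1`
`[CH2:9]=[CH:8][CH:1]=[CH2:10].O=C1C=CC(=O)[CH:11]=[C:2]1F`

The two starting molecules are the diene `[CH2:9]=[CH:8][CH:1]=[CH2:10]` and the ring compound `O=C1C=CC(=O)C(F)=C1`. The ring has six carbon atoms, two of them carbonyl carbons, and two carbon-carbon double bonds between those. One double bond, C7-C6, carries a hydrogen on each carbon. The other, C2-C11, carries fluorine on C2 and hydrogen on C11. Every one of these four carbons stands next to a carbonyl group.

Which ways are open? The methylene ends of the diene, C9 and C10, can add to either double bond. On path 4 and path 3 the new bonds are C9-C2 and C10-C11, written out as `[CH2:9]=[CH:8][CH:1]=[CH2:10].O=C1C=CC(=O)[CH:11]=[C:2]1F>>O=C1C=CC(=O)[C@@H:11]2[CH2:10][CH:1]=[CH:8][CH2:9][C@:2]12F`. On path 1 and path 2 the new bonds are C9-C7 and C10-C6, written out as `[CH2:9]=[CH:8][CH:1]=[CH2:10].O=C1C=C(F)C(=O)[CH:6]=[CH:7]1>>O=C1C=C(F)C(=O)[C@H:6]2[CH2:10][CH:1]=[CH:8][CH2:9][C@@H:7]12`. In each case the reacting atoms form a ring of six atoms at the transition state. Path 1 and path 3 are endo, path 2 and path 4 are exo.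

What would one say from the structures alone? The forecaster reasoned that the lone pairs of fluorine would push density back into the double bond that bears it, and that this alkene should therefore be the poorer partner for the diene. It reasoned further that fluorine would stand where C9 must approach C2. Both additions to the double bond without fluorine were therefore expected to have lower barriers than both additions to the fluorinated one. Within each pair, the forecaster thought that the endo arrangement would gain a stabilising contact between the diene and the carbonyl carbons, and it expected this margin to be smaller than the gap made by fluorine.

How do the four saddle points look? Path 4 comes first: C9-C2 at the transition state of path 4, 2.26 Å, and C10-C11, 2.23 Å, are about the same. On progress a convention is needed: by bond order is meant the Wiberg bond order in the IAO basis, by charge the IAO charge, at B3LYP-D3(BJ)/def2-SVP. With that, at the transition state of path 4, C10-C11 and C9-C2 are about equally far along. For the endo addition to the unsubstituted double bond, C10-C6 at the transition state of path 1, 2.29 Å, is longer than C9-C7, 2.20 Å. At the fluorinated double bond in the endo shape, C9-C2 at the transition state of path 3, 2.30 Å, is longer than C10-C11, 2.16 Å. For the remaining exo shape, C9-C7 at the transition state of path 2, 2.23 Å, is shorter than C10-C6, 2.29 Å, and C9-C7 and C10-C6 are about equally far along at the transition state of path 2. Along the reaction coordinate, the transition state is early in all four paths.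

What charge sits on the carbon that bears fluorine? The optimised saddle point has 0.25 e on C2 at the transition state of path 4 and -0.22 e on C11. Its counterpart at the other double bond has -0.17 e on C7 at the transition state of path 1 and -0.18 e on C6.

How high are the barriers? For the energies, the level is ωB97M-V/def2-TZVP//B3LYP-D3(BJ)/def2-SVP in the gas phase and the energies are given in electronic energy, unless something else is named; a barrier is counted from the separated molecules. On the order of the four: the blind forecast that the barriers would rise in the order path 1, path 2, path 3 and path 4 holds as far as the calculation tells them apart: in rising order of the barrier in electronic energy above the separated molecules at ωB97M-V/def2-TZVP//B3LYP-D3(BJ)/def2-SVP in the gas phase: path 1, 12.6 kcal/mol; path 3, 15.2 kcal/mol, and path 2, 15.5 kcal/mol, about the same; path 4, 17.4 kcal/mol. The spread comes to a range of 4.8 kcal/mol between the lowest and the highest value of the barrier in electronic energy above the separated molecules at ωB97M-V/def2-TZVP//B3LYP-D3(BJ)/def2-SVP in the gas phase in the series.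

Do the products differ in energy? For the four product sides the calculation has, in rising order of the reaction energy in electronic energy between the separate, relaxed molecules of the two sides at ωB97M-V/def2-TZVP//B3LYP-D3(BJ)/def2-SVP in the gas phase: path 3, -46.2 kcal/mol, and path 4, -46.2 kcal/mol, and path 1, -45.3 kcal/mol, and path 2, -45.3 kcal/mol, about the same.

Which way does the fork tip? By the computed barriers, path 1 is favoured over path 3, of the paths computed, and the barrier in electronic energy above the separated molecules at ωB97M-V/def2-TZVP//B3LYP-D3(BJ)/def2-SVP in the gas phase of path 3 lies 2.6 kcal/mol above that of path 1.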